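What actually changes between the two sides of `[CH:8]#[N+:4][CH2-:2].COC(C[C:5]#[CH:9])OC>>COC(C[C:5]1=[CH:9][CH2:2][N:4]=[CH:8]1)OC`, and what can I take from it to a further step?

Begin with the groups on the reacting atoms as drawn. On the left, C8 carries one hydrogen atom and is triple-bonded to N4, which bears a positive formal charge; N4 also holds C2, a methylene end with a negative formal charge. The second molecule on the left has a triple bond between C5 and C9: C9 carries one hydrogen atom, and C5 carries a methylene group that leads on to a carbon with two methoxy groups and one hydrogen atom. The step drawn here, read from left to right, is a 1,3-dipolar cycloaddition of a nitrile ylide to an alkyne.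

On the right stands one molecule, and it has no formal charges. It holds a five-membered ring with one nitrogen atom. Two bonds are new: C8-C5 joins the hydrogen-bearing end of the ylide to the alkyne carbon with the side chain, and C2-C9 joins the methylene end to the alkyne carbon with the hydrogen atom. No bond is gone as drawn. C5-C9 is a double bond in the product, and a double bond now joins N4 and C8.

Reaction energies are differences between the separate, relaxed molecules of the two sides; all energies are electronic energies in the gas phase; the two levels differ in how the energy is computed, not in the structures: the geometries are those of B3LYP-D3(BJ)/def2-SVP. This step's reaction energy is -91.1 kcal/mol at M06-2X/def2-TZVP and -95.4 kcal/mol at ωB97M-V/def2-TZVP; the shift is -4.3 kcal/mol. In this class, with 296 steps counted, the shift has a median of -4.8 kcal/mol, eight of ten from -5.7 kcal/mol to -4.2 kcal/mol; among those counted, this step lies inside that span. On a further step of the class, take 4.8 kcal/mol off its reaction energy at M06-2X/def2-TZVP to estimate the one at ωB97M-V/def2-TZVP, with a margin of 0.9 kcal/mol (how far that span reaches from its median); such a margin covers the move from one level to the other and says nothing of the error left at the second. For this step the rule yields -91.1 kcal/mol less 4.8 kcal/mol, that is -95.9 kcal/mol; the calculation at ωB97M-V/def2-TZVP has -95.4 kcal/mol; the difference, 0.5 kcal/mol, is inside the margin.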